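In `C[C:5](C)=[S+:2][O-:7].[CH2:4]=[CH2:9]>>C[C:5]1(C)[S:2][O:7][CH2:9][CH2:4]1`, which bonds have to be made, and which have to go? C5-C4 and O7-C9 form, C5-S2 drops to a single bond, and C4-C9 drops to a single bond. As drawn, from left to right, this step is a 1,3-dipolar cycloaddition of a sulfine (a thiocarbonyl oxide) to an alkene. What do you have on the left? One partner is the sulfine, with C5 double-bonded to S2, S2 singly bonded to O7, a formal positive charge on S2 and a formal negative charge on O7. The other partner is ethene, whose two methylene ends are C4 and C9. And on the right? You have one neutral molecule, a saturated ring of five atoms: walk from C5 to S2, on to O7, C9 and C4, and back to C5. What sits at the reacting atoms? C5 bears two methyl groups, and C4 and C9 bear two hydrogens each. All energies are electronic energies in the gas phase; a reaction energy is the difference between the separate, relaxed molecules of the two sides; only the level of the energy changes: the geometries are those of B3LYP-D3(BJ)/def2-SVP. At B3LYP-D3(BJ)/def2-SVP this step's reaction energy is -39.4 kcal/mol; at B3LYP-D3(BJ)/def2-TZVP it is -22.9 kcal/mol; the shift is +16.5 kcal/mol. Within the class, over 512 counted steps, the shift has its median at +18.3 kcal/mol; +17.3 kcal/mol to +19.8 kcal/mol holds eight of ten; this step is among those counted and lies under that span. Given a further step of the class, the reaction energy at B3LYP-D3(BJ)/def2-TZVP is estimated as the one at B3LYP-D3(BJ)/def2-SVP plus 18.3 kcal/mol, give or take 1.5 kcal/mol, that span's farthest reach from its median; such a margin covers the move from one level to the other and says nothing of the error left at the second. Applied to this step, the rule turns -39.4 kcal/mol into -21.1 kcal/mol (plus 18.3 kcal/mol), where B3LYP-D3(BJ)/def2-TZVP gives -22.9 kcal/mol, a gap of 1.8 kcal/mol, outside the margin.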